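The 2-fluorophenyl member is drawn as `C[SiH:5](C)[CH2:8][C:6](c1ccccc1F)=[O:9]>>C[SiH:5](C)[O:9][C:6](c1ccccc1F)=[CH2:8]`, and the hydrogen member as `C[SiH:5](C)[CH2:8][CH:6]=[O:9]>>C[SiH:5](C)[O:9][CH:6]=[CH2:8]`. Each of the two reactions drawn here, read from left to right, is a 1,3-shift of a silyl group from carbon to oxygen.

Both reactions share one reacting chain. A dimethylsilyl group, its silicon atom Si5 bearing one hydrogen and two methyl groups, is attached to the methylene carbon C8; C8 is bonded to the carbonyl carbon C6, and C6 bears the carbonyl oxygen O9. In both, the new bond Si5-O9 forms and Si5-C8 breaks. C8-C6 rises to a double bond, and C6-O9 drops to a single bond. The one group that differs stands on C6. In the hydrogen member it is a hydrogen atom, which makes the reactant an aldehyde. In the 2-fluorophenyl member it is a benzene ring bonded to C6, with fluorine on the ring carbon adjacent to the point of attachment, which makes the reactant a ketone. C6 belongs to neither the bond that forms nor the bond that breaks, and it is directly bonded to C8 and O9, the two atoms that do change partners at silicon. The varied group therefore stands next to both of them. Each product is a silyl enol ether, with a terminal methylene group at C8 and the varied group still on C6.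

The energies at both levels rest on the geometries optimised at B3LYP-D3(BJ)/def2-SVP; no lower barrier is named where the two lie within 1.0 kcal/mol; both members' barriers are counted from the reactant at its lowest located minimum; the barriers are given in electronic energy, in the gas phase. For the 2-fluorophenyl member the barrier at B3LYP-D3(BJ)/def2-SVP is 33.1 kcal/mol, for the hydrogen member it is 35.0 kcal/mol: the 2-fluorophenyl member has the lower barrier, by 1.9 kcal/mol. At B3LYP-D3(BJ)/def2-TZVP the calculation gives 30.6 kcal/mol for the 2-fluorophenyl member and 33.9 kcal/mol for the hydrogen member; between the two lies a gap of 3.3 kcal/mol, the 2-fluorophenyl member being the lower. The change from B3LYP-D3(BJ)/def2-SVP to B3LYP-D3(BJ)/def2-TZVP moves the 2-fluorophenyl member's barrier by -2.5 kcal/mol and the hydrogen member's by -1.1 kcal/mol; the gap, the hydrogen member's barrier less the 2-fluorophenyl member's, goes from +1.9 kcal/mol to +3.3 kcal/mol: a move of 1.4 kcal/mol. For the 196 pairs counted in this class, which 185 reactions make up, a barrier's move has a median size of 1.6 kcal/mol, a gap's move one of 0.4 kcal/mol, and eight of ten gaps move by no more than 0.7 kcal/mol; of the 127 pairs whose gap is called at B3LYP-D3(BJ)/def2-SVP, the order at B3LYP-D3(BJ)/def2-TZVP is the same in 115, the reverse in none and too close to call in 12; the count takes in this pair too. For a further pair of this class, the gap at B3LYP-D3(BJ)/def2-SVP carries over to B3LYP-D3(BJ)/def2-TZVP as it is, within 0.7 kcal/mol in eight cases of ten; a barrier by itself moves by 1.6 kcal/mol in the median, at least twice as far as a gap (0.4 kcal/mol); none of these numbers says how accurate either level is. This pair's gap moves by 1.4 kcal/mol, beyond the allowance of 0.7 kcal/mol; the pair's order holds: the 2-fluorophenyl member has the lower barrier at B3LYP-D3(BJ)/def2-SVP and at B3LYP-D3(BJ)/def2-TZVP.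

How often such an estimate holds was counted on some computed cases of the class; for further cases it may hold less often.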